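`C[O:2][C:5]Cl.C[SiH:6](C)C`

C5-Si6, C5-H6 and Si6-H6 are the bonds at stake in `C[O:2][C:5]Cl.C[SiH:6](C)C>>C[O:2][C@H:5](Cl)[Si:6](C)(C)C`. The step drawn here, read from left to right, is an insertion of a singlet carbene into the Si-H bond of a hydrosilane.

What are the two molecules on the left? One is `C[O:2][C:5]Cl`, the carbene: its carbon C5 has two neighbours as drawn, a chlorine atom and the oxygen O2, which carries a methyl group. The other is `C[SiH:6](C)C`, the hydrosilane: its silicon Si6 bears three methyl groups and the hydrogen H6.

What stands on the right? There is one molecule, `C[O:2][C@H:5](Cl)[Si:6](C)(C)C`, in which C5 has four neighbours: O2, chlorine, Si6 and the former H6. It is drawn with a defined configuration at C5.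

Which bonds are new there, and which one is gone? C5-Si6 and C5-H6 are new, and both end at the carbene carbon. Si6-H6 is lost: H6 passes from Si6 to C5.

All energies are electronic energies in the gas phase; each reaction energy is taken between the separate, relaxed molecules of the two sides; both levels are run on one set of geometries, from B3LYP-D3(BJ)/def2-SVP.

At B3LYP-D3(BJ)/def2-SVP this step's reaction energy is -65.9 kcal/mol; at B3LYP-D3(BJ)/def2-TZVP it is -61.8 kcal/mol; the shift is +4.1 kcal/mol.

Over 39 counted steps of this class, the median shift is +4.1 kcal/mol, with eight of ten between +3.0 kcal/mol and +4.9 kcal/mol; among those counted, this step lies inside that span.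

With a further step of this class in hand, the class's rule gives its reaction energy at B3LYP-D3(BJ)/def2-TZVP as the one at B3LYP-D3(BJ)/def2-SVP plus 4.1 kcal/mol, give or take 1.1 kcal/mol, that span's farthest reach from its median; such a margin covers the move from one level to the other and says nothing of the error left at the second.

Worked on this step, -65.9 kcal/mol plus 4.1 kcal/mol makes -61.8 kcal/mol: the value at B3LYP-D3(BJ)/def2-TZVP, to the tenth.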